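`C[C:7]1=[C:9](C2CCC2)[CH2:6][S:3](=O)(=O)[CH2:2]1`

I read the drawing before anything else. A methyl group sits on C7. A cyclobutyl group sits on C9. C7 and C9 share the ring double bond. C2 is a methylene end next to C7, and C6 is a methylene end next to C9. Both methylene carbons are bonded to S3, and S3 carries two oxygens. The ring has five atoms.

I write the step out: `C[C:7]1=[C:9](C2CCC2)[CH2:6][S:3](=O)(=O)[CH2:2]1>>C[C:7]([C:9](C1CCC1)=[CH2:6])=[CH2:2].O=[S:3]=O`.

The step drawn here, read from left to right, is a cheletropic loss of sulfur dioxide from a 3-sulfolene to a diene.

Now I list what must change. C6-S3 breaks. C2-S3 breaks. C9-C7 drops to a single bond. C6-C9 rises to a double bond. C7-C2 rises to a double bond.

What should one make of that from the structures alone? The forecaster reasoned that the electron flow would be cyclic and that the sulfur would leave in a single event with no intermediate. It reasoned that the path should run in one stage. The forecaster thought the cyclic flow would keep C6-S3 and C2-S3 closely coupled. Those two bonds should lengthen in step. The forecaster reasoned that the transition state should sit midway because two strong bonds would have to stretch before the forming diene and the sulfur dioxide gave anything back. The forecaster expected the methyl and cyclobutyl groups to stabilize the forming diene slightly. It thought the barrier should lie a little below that of the unsubstituted ring.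

Now I walk the path. What follows is electronic energy at B3LYP-D3(BJ)/def2-SVP in the gas phase wherever nothing else is named, with each barrier counted from the minimum at the reactant end of the path. The bond orders are of Wiberg's kind, in the IAO basis.

I begin with the two bonds on S3, C6-S3 and C2-S3. At 3% of the stretch of the path in which the bonds change the electronic energy at B3LYP-D3(BJ)/def2-SVP in the gas phase is 6.8 kcal/mol above the minimum at the reactant end of the path, with C6-S3 at 1.85 Å (bond order 0.72), C2-S3 at 1.90 Å (0.69).

Where does the transition state lie? The transition state lies at 49% of the stretch of the path in which the bonds change.

How high is that saddle? The saddle carries a barrier in electronic energy above the minimum at the reactant end of the path at ωB97M-V/def2-TZVP//B3LYP-D3(BJ)/def2-SVP in the gas phase that comes to 34.9 kcal/mol. Beside it stands a barrier in electronic energy above the minimum at the reactant end of the path at B3LYP-D3(BJ)/def2-SVP in the gas phase that comes to 20.3 kcal/mol. The blind forecast of 33.0 kcal/mol for the barrier in electronic energy above the minimum at the reactant end of the path at B3LYP-D3(BJ)/def2-SVP in the gas phase was 12.7 kcal/mol too high.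

How far have the bonds come at that saddle? The blind forecast that the transition state would be central holds: judged by how far the bond changes have come at the transition state, 52% on average (under 40% early, over 60% late), the transition state is central; the per cent of the stretch says where it lies on the way, which is another measure.

Do C6-S3 and C2-S3 change together or one after the other? C6-S3 reaches half of its change at 53% of the stretch of the path in which the bonds change, and C2-S3 reaches half of its change at 42% of that stretch. The blind forecast that the two bonds would change together along the path has the numbers leaning against it: they put C2-S3 ahead, though not by enough on every measure for a firm call.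

I commit to the overall form of the path next. The forecast that the path would run in one stage holds: along the path the bonds change in one stage.

I return to C6-S3 and C2-S3 once more, near the close of the stretch. At 98% of the stretch of the path in which the bonds change the electronic energy at B3LYP-D3(BJ)/def2-SVP in the gas phase is 8.8 kcal/mol above the minimum at the reactant end of the path, with C6-S3 at 2.69 Å (bond order 0.10), C2-S3 at 2.92 Å (0.04).

At 98% of that stretch the path is not yet at its end: the energy there lies 7.5 kcal/mol above the minimum at the product end of the path. The calculation gives a reaction energy of 1.3 kcal/mol in electronic energy between the minima at the two ends of the path at B3LYP-D3(BJ)/def2-SVP in the gas phase. Oxidised sulfur needs a larger basis than def2-SVP. This step's reaction energy is better taken from ωB97M-V/def2-TZVP, which on the same geometries gives +14.3 kcal/mol.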